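Notes to self, starting from the drawings. `C[N-:9][N+:2]#[C:8]C(F)(F)F` is a chain of three reacting atoms: N9 carries a methyl group and a formal negative charge, N2 stands in the middle with a formal positive charge and is drawn with a triple bond to C8, and C8 carries a trifluoromethyl group. `[CH2:6]=[C:4](C)CO` has a double bond between C4 and C6. C6 is a bare methylene end; C4 carries a methyl group and a hydroxymethyl group and has no hydrogen on it.

The two ends of the chain, C8 and N9, each have to take one alkene carbon, and there are two ways to pair them. On the substituted carbon at nitrogen path, C8-C6 forms and N9-C4 forms, giving `C[N:9]1[N:2]=[C:8](C(F)(F)F)[CH2:6][C@:4]1(C)CO`. On the substituted carbon at carbon path, C8-C4 forms and N9-C6 forms, giving `C[N:9]1[CH2:6][C@:4](C)(CO)[C:8](C(F)(F)F)=[N:2]1`. Either way, C4-C6 drops to a single bond. Both products are drawn with a five-membered ring of N9, N2, C8, C4 and C6, with a double bond from N2 to C8. In the first product C4 sits on N9 and C6 sits on C8; in the second the two have swapped places. The hydroxymethyl group stays outside the bonds that change on both paths.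

Now what the drawings alone would suggest. The forecaster reasoned that the trifluoromethyl group would make the three-atom chain the electron acceptor. It reasoned that the empty orbital of that chain would have its larger lobe on C8. It reasoned that the filled orbital of the alkene would have its larger lobe on C6, and that the two large lobes would pair up. The forecaster argued that this pairing would mean C8 bonding to C6 and N9 bonding to C4. The forecaster argued that the two groups on C4 would have an easier time beside the small methyl group on N9 than beside the trifluoromethyl group on C8. The forecaster expected that the substituted carbon at nitrogen path would have the lower barrier, and that the gap between the two paths would be clear.

Energies are given in electronic energy at ωB97M-V/def2-TZVP//B3LYP-D3(BJ)/def2-SVP in the gas phase, unless something else is named, and a barrier is counted from the separated molecules. The blind forecast that the substituted carbon at nitrogen path would have the lower barrier holds: the barrier in electronic energy above the separated molecules at ωB97M-V/def2-TZVP//B3LYP-D3(BJ)/def2-SVP in the gas phase on the substituted carbon at carbon path, 8.4 kcal/mol, is higher than that on the substituted carbon at nitrogen path, 6.7 kcal/mol. On the size of the separation, the blind forecast of 3.5 kcal/mol for the gap by which the substituted carbon at nitrogen path would lie below the other, both barriers taken in electronic energy above the separated molecules at ωB97M-V/def2-TZVP//B3LYP-D3(BJ)/def2-SVP in the gas phase, came out 1.8 kcal/mol too large, which counts as a hit. In the calculation, the barrier in electronic energy above the separated molecules at ωB97M-V/def2-TZVP//B3LYP-D3(BJ)/def2-SVP in the gas phase of the substituted carbon at nitrogen path lies 1.7 kcal/mol below that of the substituted carbon at carbon path. The substituted carbon at nitrogen path is favoured over the substituted carbon at carbon path, of the paths computed.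

Next, the saddle points themselves. At each transition state the reacting atoms form a ring of five atoms. The charges are IAO charges and the bond orders are of Wiberg's kind, in the IAO basis, at B3LYP-D3(BJ)/def2-SVP. Start with the two new bonds of each path. C8-C6 stands at 24% of its change in bond order at the transition state of the substituted carbon at nitrogen path, and N9-C4 stands at 17% of its change in bond order. C8-C4 stands at 23% of its change in bond order at the transition state of the substituted carbon at carbon path, and N9-C6 stands at 21% of its change in bond order. Reading the two saddle points on the path coordinate, the transition state is early in both paths.

Now the charges, atom by atom across the two saddle points, starting with the carbon end of the chain. The charge on C8 at the transition state of the substituted carbon at carbon path, -0.11 e, and that at the transition state of the substituted carbon at nitrogen path, -0.10 e, are about the same. At the nitrogen end, the charge on N9 at the transition state of the substituted carbon at carbon path, -0.15 e, is more positive than that at the transition state of the substituted carbon at nitrogen path, -0.18 e. On the alkene side, the calculation places C6 with a charge of -0.32 e at the transition state of the substituted carbon at nitrogen path beside C4 with a charge of 0.03 e. The rival saddle point has C6 with a charge of -0.29 e at the transition state of the substituted carbon at carbon path beside C4 with a charge of 0.01 e.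

Then the two ring products, each set against the separate starting molecules: the reaction energy in electronic energy between the separate, relaxed molecules of the two sides at ωB97M-V/def2-TZVP//B3LYP-D3(BJ)/def2-SVP in the gas phase on the substituted carbon at carbon path, -75.3 kcal/mol, and that on the substituted carbon at nitrogen path, -74.8 kcal/mol, are about the same. One more pair of barriers belongs in these notes: the barrier in electronic energy above the separated molecules at B3LYP-D3(BJ)/def2-SVP in the gas phase on the substituted carbon at carbon path, 1.5 kcal/mol, and that on the substituted carbon at nitrogen path, 1.0 kcal/mol, are about the same.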